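Let us put the two molecules on the board: `Br[C:9]([CH:4]=[CH2:6])=[CH2:1].Fc1c(F)c(F)c(C[CH:3]=[O:5])c(F)c1F>>Fc1c(F)c(F)c(C[C@H:3]2[CH2:6][CH:4]=[C:9](Br)[CH2:1][O:5]2)c(F)c1F`. In `Br[C:9]([CH:4]=[CH2:6])=[CH2:1]` a bromine sits on C9, which also carries the methylene end C1, and its neighbour C4 carries the methylene end C6. In `Fc1c(F)c(F)c(C[CH:3]=[O:5])c(F)c1F` the aldehyde carbon C3 bears the oxygen O5 and a methylene group that links it to a pentafluorophenyl ring.

As drawn, from left to right, this step is a hetero-Diels-Alder reaction of a diene with a heterodienophile.

Two bonds form, C6-C3 and C1-O5, and the ring of the product has six members, O5 among them. C3-O5 drops to a single bond and C4-C9 rises to a double bond. C6-C4 and C9-C1 each drop to a single bond, and the bromine stays on C9.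

What should this cost us? The forecaster reasoned that a carbonyl is a poorer partner than an alkene because its pi bond is strong and polarized. It reasoned that the barrier should stand above an all-carbon case. The forecaster argued that the pentafluorophenyl group should lower the empty orbital of the carbonyl and make the aldehyde somewhat more reactive. The forecaster thought that the bromine should slightly reduce the donor strength of the diene. For the energy of the whole step, the forecaster reasoned that trading one carbonyl pi bond and one carbon-carbon pi bond for two sigma bonds should be downhill. It reasoned that the gain should fall short of a purely carbon case because the carbonyl pi bond being lost is strong and the ether bond gained is ordinary.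

Before we write any energy, we fix our terms: energies are given in electronic energy at ωB97M-V/def2-TZVP//B3LYP-D3(BJ)/def2-SVP in the gas phase and a barrier is counted from the separated molecules, unless something else is named. At the saddle point of this exo path the reacting atoms form a ring of six atoms. For that structure we write down a barrier of 27.8 kcal/mol at ωB97M-V/def2-TZVP//B3LYP-D3(BJ)/def2-SVP in the gas phase, in electronic energy, above the separated molecules.

The blind forecast of 28.0 kcal/mol for the barrier in electronic energy above the separated molecules at ωB97M-V/def2-TZVP//B3LYP-D3(BJ)/def2-SVP in the gas phase lies 0.2 kcal/mol over the calculated value and counts as a hit.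

Now we move the zero to the complex of the two partners, and the calculation gives a barrier of 30.5 kcal/mol at ωB97M-V/def2-TZVP//B3LYP-D3(BJ)/def2-SVP in the gas phase, in electronic energy, above the complex of the two partners. On the level of the geometries, the distance between our two zeros comes out plainly: counted from the complex of the two partners the barrier in electronic energy at B3LYP-D3(BJ)/def2-SVP in the gas phase is 4.5 kcal/mol higher than counted from the separated molecules. The depth of the complex is no sharp number here: in a double-zeta basis close partners borrow each other's basis functions, and that lowers both the complex and the transition state by a few kcal/mol against the separated molecules.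

Next we keep the structures and change the method. Side by side, level after level on the same structures (the saddle point and the minima on both sides, from B3LYP-D3(BJ)/def2-SVP), the barrier in electronic energy above the separated molecules in the gas phase reads 22.3 kcal/mol at B3LYP-D3(BJ)/def2-SVP, 24.4 kcal/mol at M06-2X/6-31G(d), 28.0 kcal/mol at M06-2X/def2-TZVP and 27.8 kcal/mol at ωB97M-V/def2-TZVP. Set against the level of the geometries, in electronic energy in the gas phase, the change from B3LYP-D3(BJ)/def2-SVP to M06-2X/6-31G(d)//B3LYP-D3(BJ)/def2-SVP raises the barrier, counted from the separated molecules, by 2.1 kcal/mol. Our second comparison uses the triple-zeta basis of the same functional: in electronic energy in the gas phase, the change from B3LYP-D3(BJ)/def2-SVP to M06-2X/def2-TZVP//B3LYP-D3(BJ)/def2-SVP raises the barrier, counted from the separated molecules, by 5.7 kcal/mol.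

Last we change the medium. Starting with acetonitrile, going from the gas phase to a conductor-like polarizable continuum model of acetonitrile at B3LYP-D3(BJ)/def2-SVP, in electronic energy, moves the barrier, counted from the separated molecules, by 1.0 kcal/mol: the two values count as about the same. Staying with that solvent, going from the gas phase to the SMD (solvation model based on density) continuum model of acetonitrile at B3LYP-D3(BJ)/def2-SVP, in electronic energy, moves the barrier, counted from the separated molecules, by 0.3 kcal/mol: the two values count as about the same. Moving to toluene, going from the gas phase to a conductor-like polarizable continuum model of toluene at B3LYP-D3(BJ)/def2-SVP, in electronic energy, moves the barrier, counted from the separated molecules, by 0.5 kcal/mol: the two values count as about the same. For the second toluene model, going from the gas phase to the SMD (solvation model based on density) continuum model of toluene at B3LYP-D3(BJ)/def2-SVP, in electronic energy, moves the barrier, counted from the separated molecules, by 0.2 kcal/mol: the two values count as about the same.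

That leaves the end of the path, the product `Fc1c(F)c(F)c(C[C@H]2CC=C(Br)CO2)c(F)c1F`. The step has a -30.0 kcal/mol reaction energy at ωB97M-V/def2-TZVP//B3LYP-D3(BJ)/def2-SVP in the gas phase, in electronic energy, between the separate, relaxed molecules of the two sides. The blind forecast of -24.0 kcal/mol for the reaction energy in electronic energy between the separate, relaxed molecules of the two sides at ωB97M-V/def2-TZVP//B3LYP-D3(BJ)/def2-SVP in the gas phase lies 6.0 kcal/mol over the calculated value. The path shows a -27.3 kcal/mol reaction energy at ωB97M-V/def2-TZVP//B3LYP-D3(BJ)/def2-SVP in the gas phase, in electronic energy, between the minima at the two ends of the path. We record a -24.9 kcal/mol reaction energy at B3LYP-D3(BJ)/def2-SVP in the gas phase, in electronic energy, between the minima at the two ends of the path.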